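`C[C:2]([CH3:5])=[C:7](C)[CH-:1][N+:6]#[C:4]C#N`

When H5 leaves C5 for C4, where does it stand at the saddle point? Let us put the step on the board: `C[C:2]([CH3:5])=[C:7](C)[CH-:1][N+:6]#[C:4]C#N>>C[C:2](=[CH2:5])/[C:7](C)=[CH:1]\[N:6]=[CH:4]\C#N`. As drawn, from left to right, this step is a [1,6] shift of hydrogen from a methyl group, cis to the dipole on the far carbon of the vinyl group, to the nitrile carbon of a C-vinyl nitrile ylide, giving a 2-azatriene.

Let us read the left side slowly. C5 is a methyl carbon on C2, and it holds H5. C2 carries a second methyl group and is double-bonded to C7. C7 carries a methyl group of its own and is joined to C1, which bears the formal negative charge. C1 is bound to N6, the formally positive atom, and N6 is triple-bonded to C4, which bears the cyano group. On the right, the formal charges are gone. H5-C5 breaks and H5-C4 forms. C5-C2 rises to a double bond, C7-C1 rises to a double bond, C2-C7 drops to a single bond, and N6-C4 drops to a double bond.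

How long are the two bonds to H5 at the transition state? We start from H5-C5 at 1.11 Å at the reactant end of the path. The optimised saddle point has H5-C4 at 1.44 Å and H5-C5 at 1.29 Å at the transition state, and the path ends with H5-C4 at 1.10 Å at the product end of the path.

How far has each bond come by then? By bond order is meant the Wiberg bond order in the IAO basis, by charge the IAO charge, at B3LYP-D3(BJ)/def2-SVP. We read an H5-C4 bond order of 0.37 at the transition state and an H5-C5 bond order of 0.54. H5-C4 stands at 41% of its change in bond order, and H5-C5 stands at 42% of its change in bond order. At the transition state, H5-C5 and H5-C4 are about equally far along. This is a central transition state, and the path has a single stage.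

What about the chain between C5 and N6? Here we see a C5-C2 bond order of 1.25 at the transition state and a C2-C7 bond order of 1.47. Next to them stand a C7-C1 bond order of 1.28 and a C1-N6 bond order of 1.44.

Does H5 change its charge on the way over? We find a charge of 0.14 e on H5 at the reactant end of the path and a charge of 0.14 e on H5 at the transition state.

Now, how high is the climb, and where does the step end? Unless something else is named, barriers are counted from the reactant at its lowest located minimum and given in electronic energy, in the gas phase, at ωB97M-V/def2-TZVP//B3LYP-D3(BJ)/def2-SVP. The calculation gives a 16.6 kcal/mol barrier above the reactant at its lowest located minimum, in electronic energy at ωB97M-V/def2-TZVP//B3LYP-D3(BJ)/def2-SVP in the gas phase. The step closes with a reaction energy of -24.3 kcal/mol between the reactant and the product, each at its lowest located minimum, in electronic energy at ωB97M-V/def2-TZVP//B3LYP-D3(BJ)/def2-SVP in the gas phase.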